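Question: for this step, what barrier does the calculation give at each of three levels on one set of structures, and how far apart do those numbers lie?

The step as drawn is `COC(=O)[C:6]#[N+:2][N-:5]C.CC[C:1]#[CH:4]>>CC[c:1]1[c:6](C(=O)OC)[n:2][n:5](C)[cH:4]1`. In `C[N-:5][N+:2]#[C:6]C(=O)OC`, C6 carries the ester group and is drawn with a triple bond to N2, which bears the formal positive charge; N5, the neighbour of N2, carries the methyl group and the formal negative charge. In `[CH:4]#[C:1]CC`, C1 carries the ethyl group and C4 carries a hydrogen, and a triple bond joins these two carbons. The product is a ring of five atoms, C1, C6, N2, N5 and C4, with the ester group on C6, the ethyl group on C1 and the methyl group on N5. Two bonds form, C6-C1 and N5-C4.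

As drawn, from left to right, this step is a 1,3-dipolar cycloaddition of a nitrile imine to an alkyne.

At the saddle point the reacting atoms form a ring of five atoms. This structure and the minima on both sides were optimised at B3LYP-D3(BJ)/def2-SVP; every other level is a single point on those structures. How high is the barrier at the level of the optimisation? What do ωB97X-D/def2-SVP and ωB97X-D/def2-TZVP give for this saddle point?

Here the level is B3LYP-D3(BJ)/def2-SVP in the gas phase, energies are told in electronic energy and a barrier is measured from the complex of the two partners, save where something else is named. The calculation gives this saddle point a barrier of 11.1 kcal/mol at B3LYP-D3(BJ)/def2-SVP in the gas phase, in electronic energy, above the complex of the two partners. The first single point yields a barrier of 13.1 kcal/mol at ωB97X-D/def2-SVP//B3LYP-D3(BJ)/def2-SVP in the gas phase, in electronic energy, above the complex of the two partners. The second single point returns a barrier of 14.1 kcal/mol at ωB97X-D/def2-TZVP//B3LYP-D3(BJ)/def2-SVP in the gas phase, in electronic energy, above the complex of the two partners.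

Now the reaction energies, in the same order of levels. The optimised minima give a -107.0 kcal/mol reaction energy at B3LYP-D3(BJ)/def2-SVP in the gas phase, in electronic energy, between the minima at the two ends of the path. The first single point yields a -117.3 kcal/mol reaction energy at ωB97X-D/def2-SVP//B3LYP-D3(BJ)/def2-SVP in the gas phase, in electronic energy, between the minima at the two ends of the path. The second single point comes to a -110.0 kcal/mol reaction energy at ωB97X-D/def2-TZVP//B3LYP-D3(BJ)/def2-SVP in the gas phase, in electronic energy, between the minima at the two ends of the path.

What remains is the shift of each single point against the level of the optimisation, again in the same order. In electronic energy in the gas phase, the change from B3LYP-D3(BJ)/def2-SVP to ωB97X-D/def2-SVP//B3LYP-D3(BJ)/def2-SVP raises the barrier, counted from the complex of the two partners, by 2.0 kcal/mol. For the second single point, in electronic energy in the gas phase, the change from B3LYP-D3(BJ)/def2-SVP to ωB97X-D/def2-TZVP//B3LYP-D3(BJ)/def2-SVP raises the barrier, counted from the complex of the two partners, by 3.0 kcal/mol.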